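`CC(C)/[CH:8]=[S+:1]/[O-:5].O=C(C(F)(F)F)[CH:9]=[CH2:4]>>CC(C)[C@@H:8]1[S:1][O:5][C@@H:9](C(=O)C(F)(F)F)[CH2:4]1`

`CC(C)/[CH:8]=[S+:1]/[O-:5].O=C[CH:9]=[CH2:4]>>CC(C)[C@H:8]1[S:1][O:5][C@H:9](C=O)[CH2:4]1`

The two reactions shown share their class: either one, taken from left to right as drawn, is a 1,3-dipolar cycloaddition of a sulfine (a thiocarbonyl oxide) to an alkene.

Both members start from the same sulfine, `CC(C)/[CH:8]=[S+:1]/[O-:5]`: an isopropyl group on C8, a double bond C8-S1, and O5 bound to S1, with a formal positive charge on S1 and a formal negative charge on O5. The other molecule on the left-hand side is in each case a terminal alkene, its double bond lying between the methylene carbon C4 and C9: `O=C(C(F)(F)F)[CH:9]=[CH2:4]` in the trifluoroacetyl member, `O=C[CH:9]=[CH2:4]` in the formyl member. Each right-hand side is a single neutral molecule, a five-membered ring running C8, S1, O5, C9, C4: `CC(C)[C@@H:8]1[S:1][O:5][C@@H:9](C(=O)C(F)(F)F)[CH2:4]1` in the trifluoroacetyl member, `CC(C)[C@H:8]1[S:1][O:5][C@H:9](C=O)[CH2:4]1` in the formyl member. The right-hand side has two new bonds, C8-C4 and O5-C9. C8-S1 and C4-C9 each drop to a single bond, and the formal charges on S1 and O5 are gone. The one group changed is the group on C9: trifluoroacetyl in one member, formyl in the other. On both sides it sits directly on C9, one of the atoms whose bonds change; on the right-hand side it stands outside the ring.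

Gas phase and electronic energy are common to the four reaction energies; a difference of 1.0 kcal/mol or less is too close to call; above that, the lower reaction energy is the more negative or less positive one; either member's reaction energy is a difference between the separate, relaxed molecules of the two sides: right-hand side less left-hand side; the same structures, those optimised at B3LYP-D3(BJ)/def2-SVP, are used at both levels.

The trifluoroacetyl member has a reaction energy of -34.0 kcal/mol at B3LYP/def2-SVP, the formyl member one of -35.1 kcal/mol: a difference of 1.1 kcal/mol, and the formyl member lies lower.

The reaction energies at B3LYP-D3(BJ)/def2-SVP are -43.2 kcal/mol (the trifluoroacetyl member) and -43.5 kcal/mol (the formyl member): too close to call, the difference being 0.3 kcal/mol.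

The difference, the formyl member's reaction energy less the trifluoroacetyl member's, is what a formal exchange would cost or give: the formyl member's reaction forwards together with the trifluoroacetyl member's backwards.

The shifts from B3LYP/def2-SVP to B3LYP-D3(BJ)/def2-SVP are -9.2 kcal/mol (the trifluoroacetyl member) and -8.4 kcal/mol (the formyl member); the difference reads -1.1 kcal/mol at B3LYP/def2-SVP and -0.3 kcal/mol at B3LYP-D3(BJ)/def2-SVP and so changes by 0.8 kcal/mol.

For 480 pairs from 376 reactions of the class, one reaction energy shifts by 9.4 kcal/mol and a pair's difference by 0.5 kcal/mol (median sizes); in eight pairs out of ten the difference changes by 1.2 kcal/mol at most; of 372 pairs with a lower member at B3LYP/def2-SVP, that member is still the lower at B3LYP-D3(BJ)/def2-SVP in 347, the other one in none, and the call is too close in 25; this pair was itself counted.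

For one more pair from the class, carry the difference at B3LYP/def2-SVP over unchanged; eight times out of ten the difference at B3LYP-D3(BJ)/def2-SVP lies within 1.2 kcal/mol of that; the lower member stays the lower in 347 of 372 pairs that can be ranked; for a single reaction energy the median shift is 9.4 kcal/mol, two times the difference's 0.5 kcal/mol or more; the counts compare one setting with the other and give no verdict on either level.

Held against that rule, this pair's difference changes by 0.8 kcal/mol, within the rule's 1.2 kcal/mol; the ranking that can be given at B3LYP/def2-SVP, with the formyl member lower, is too close to call at B3LYP-D3(BJ)/def2-SVP.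

How often such an estimate holds was counted on some computed cases of the class; for further cases it may hold less often.

Oxidised sulfur needs a larger basis than def2-SVP. With the geometries unchanged, a better level, ωB97M-V/def2-TZVP, gives reaction energies of -33.9 kcal/mol for the trifluoroacetyl member and -34.8 kcal/mol for the formyl member.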